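Two bonds have to be made in `CC(=O)[N-:2]/[N+:1](C)=[N:3]/C.COC(=O)[CH:6]=[CH2:5]>>COC(=O)[C@@H:6]1[N:3](C)[N:1](C)[N:2](C(C)=O)[CH2:5]1`: N3-C6 and N2-C5. Two others change in the same step: N3-N1 drops to a single bond, and C6-C5 drops to a single bond. One partner, `C/[N:3]=[N+:1](\C)[N-:2]C(C)=O`, is an open chain of three nitrogen atoms. N1 stands in the middle of this chain, carries a methyl group and bears the formal positive charge. N2, at one end, carries an acetyl group and bears the formal negative charge. N3, at the other end, carries a methyl group and is joined to N1 by the double bond. The other partner, `[CH2:5]=[CH:6]C(=O)OC`, holds a carbon-carbon double bond between C6 and C5. C6 is the carbon that bears the methyl ester group, and C5 is the methylene end. The two ends of the nitrogen chain are the atoms that take up new partners: N3 bonds to C6 and N2 bonds to C5. The acetyl-bearing nitrogen is therefore joined to the methylene carbon, and the methyl-bearing end of the chain is joined to the carbon with the ester group. N1 takes up no new bond to carbon; it keeps its methyl group and stays between N2 and N3.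

The product, `COC(=O)[C@H:6]1[CH2:5][N:2](C(C)=O)[N:1](C)[N:3]1C`, is a saturated five-membered ring holding three nitrogen atoms and two carbon atoms. Around that ring the sequence runs N3, N1, N2, C5, C6 and back to N3. Each nitrogen in it carries three single bonds and is neutral as drawn, so the formal charges on N1 and N2 are gone. C6 is a stereocentre in the product, with its hydrogen and its ester group. The saddle point that the calculation locates for this step is endo, with the ester carbonyl group s-cis to the C6-C5 double bond.

Each number in a solvent rests on single points at the gas-phase geometries, in electronic energy at B3LYP-D3(BJ)/def2-SVP, and is set against the gas phase; the barrier is counted from the complex of the two partners; up to 0.5 kcal/mol counts as about the same. The step has a barrier of 7.0 kcal/mol in the gas phase. For acetonitrile, the conductor-like model raises the barrier by 1.2 kcal/mol; SMD raises it by 1.2 kcal/mol. For toluene, the conductor-like model raises the barrier by 0.7 kcal/mol; SMD raises it by 0.3 kcal/mol: the second counts as about the same as in the gas phase. Acetonitrile and toluene leave the barrier 0.5 kcal/mol apart, which counts as about the same, both in the conductor-like model. By charge is meant the IAO charge. The labelled atoms are N1, N2 and N3 of the nitrogen chain and the carbons C5 and C6, where N3-C6 and N2-C5 are new bonds, N3-N1 drops to a single bond and C6-C5 drops to a single bond. Signs aside, the labelled atoms bear 0.22 e less charge at the transition state than at the reactant end of the path. Take the 7,221 steps computed alike whose labelled atoms bear over 0.10 e less charge, signs aside, at the transition state: in every 100 of them acetonitrile in the conductor-like model lowers the barrier in 31, leaves it about the same in 37 and raises it in 32; this step is among the 32 with the higher barrier; in SMD acetonitrile raises this step's barrier.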